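`[H]/N=[C:1](\[NH-:2])[N@H+:9](C)[C:4](=C)C`

Two bonds carry this rearrangement: N2-C4 forms and N9-C4 breaks. Anything beyond that has to be earned from the structures and then from numbers.

The starting species is `[H]/N=[C:1](\[NH-:2])[N@H+:9](C)[C:4](=C)C`. In it C1 holds three nitrogen atoms: an imine nitrogen, the negatively charged N2, and the positively charged N9. N9 carries a hydrogen, a methyl group and the isopropenyl carbon C4. The product is `[H]/N=[C:1](\[NH:2][C:4](=C)C)[NH:9]C`. There C4 sits on N2, both formal charges are gone, and N9 keeps its hydrogen and its methyl group. The isopropenyl group moves from one nitrogen on C1 to the other. The atoms involved are C1, N2, C4 and N9, and they make up a ring of four atoms at the transition state.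

What has to be known? How high is the climb? Where on the path does the transition state lie? How far has each of the two bonds come when the top is reached? Do the changes come in one stage or in several?

The conventions have to be fixed at this point. For the energies, barriers are counted from the minimum at the reactant end of the path; unless something else is named they are given in electronic energy, in the gas phase, at B3LYP-D3(BJ)/def2-SVP. For the bonds, by bond order is meant the Wiberg bond order in the IAO basis.

Start at the reactant end of the stretch and look at the gap between N2 and C4, and at the bond that holds C4 on N9. By the calculation, 2% into the stretch of the path in which the bonds change, the electronic energy at B3LYP-D3(BJ)/def2-SVP in the gas phase stands at 13.5 kcal/mol above the minimum at the reactant end of the path; N2-C4 is 2.22 Å long (bond order 0.09), N9-C4 is 1.50 Å long (0.92).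

The next thing to know is where the top is. According to the calculation, the transition state lies at 32% of the stretch of the path in which the bonds change. What do the two bonds at C4 look like at that place, with the carbon held between two nitrogen atoms? In the calculated path, 32% into the stretch of the path in which the bonds change, the electronic energy at B3LYP-D3(BJ)/def2-SVP in the gas phase stands at 32.2 kcal/mol above the minimum at the reactant end of the path; N2-C4 is 1.78 Å long (bond order 0.55), N9-C4 is 1.69 Å long (0.67).

A sceptic asks whether the position of the top says anything about the bonds themselves. By the calculated bond orders, judged by how far the bond changes have come, the transition state is central. Which of the two is further along there? The calculation finds that at the transition state, N9-C4 is less advanced than N2-C4. As for the markers of each bond, N2-C4 reaches half of its change at 32% of the stretch of the path in which the bonds change, and N9-C4 reaches half of its change at 42% of that stretch. On the number of stages, along the path the bonds change in one stage.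

Now the height. The path's own top corresponds to a barrier of 32.2 kcal/mol in electronic energy above the minimum at the reactant end of the path at B3LYP-D3(BJ)/def2-SVP in the gas phase. Does one method alone deserve trust? A second calculation on the same geometries gives a barrier of 33.7 kcal/mol in electronic energy above the minimum at the reactant end of the path at ωB97M-V/def2-TZVP//B3LYP-D3(BJ)/def2-SVP in the gas phase.

What remains is the product end. What is left between N9 and C4, and where does the energy stand? By the calculation, 100% into the stretch of the path in which the bonds change, the electronic energy at B3LYP-D3(BJ)/def2-SVP in the gas phase stands at -17.2 kcal/mol above the minimum at the reactant end of the path; N2-C4 is 1.44 Å long (bond order 1.00), N9-C4 is 2.47 Å long (0.02).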